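How far does the barrier of this step differ between two kinds of calculation, and what should I allow for on the next step of its kind?

Start with the groups on the drawing, in `N[N:3](N)/[N:6]=[CH:8]\[O:4][CH3:5]>>N[N+:3](N)(/[N:6]=[CH:8]\[O-:4])[CH3:5]`: two amino groups sit on N3, and the methyl carbon C5 sits on O4. A class here gathers steps in which the same bonds change; in this step a carbon-nitrogen bond forms and a carbon-oxygen bond breaks; its fellow members are steps that start from one molecule, from two public data sets, recomputed here. Membership goes by the changing bonds and by which of them share an atom, not by what else the molecule bears; the largest member has 10 non-hydrogen atoms.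

The reactant `[CH3:5][O:4]/[CH:8]=[N:6]\[N:3](N)N` is an open-chain molecule of seven non-hydrogen atoms. O4 links C5 to C8, and C8 bears one hydrogen and a double bond to N6. N6 is joined by a single bond to N3, whose three neighbours are all nitrogen atoms. As drawn, O4 and N3 lie on the same side of that double bond. In the step, C5-O4 breaks and the new bond C5-N3 forms. The product `[CH3:5][N+:3](N)(N)/[N:6]=[CH:8]\[O-:4]` has its methyl group on N3, which now bears four substituents, C5, N6 and the two amino groups, and a formal positive charge. O4 now has C8 as its one neighbour and bears a formal negative charge.

Counted from the minimum at the reactant end of the path: electronic energies, gas phase, geometries from B3LYP-D3(BJ)/def2-SVP throughout. This step's barrier reads 43.4 kcal/mol at B3LYP-D3(BJ)/def2-SVP and 46.8 kcal/mol at ωB97M-V/def2-TZVP, a move by +3.4 kcal/mol. Over 120 steps of the class, computed alike, that change has a median of -0.6 kcal/mol; its middle eight tenths run from -2.1 kcal/mol to +3.6 kcal/mol: this step lies inside that span. The class moves by -0.6 kcal/mol in the median, by less than its allowance; on a single step the median may help or not; for a next step of this class computed alike, add the class's median to its barrier at B3LYP-D3(BJ)/def2-SVP and allow 4.2 kcal/mol either way for the barrier at ωB97M-V/def2-TZVP: in the class itself that held for eight of ten or more of the steps. If nothing is added, this step's barrier at B3LYP-D3(BJ)/def2-SVP is 3.4 kcal/mol off the one at ωB97M-V/def2-TZVP; once the median is added the distance is 4.0 kcal/mol (the sum: 42.8 kcal/mol): within the allowance; for this one step adding the median widens the miss. This step is one of the 120 steps counted.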